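What the forecaster could see was limited to the structures, the bonds that change, the level and the medium; it could see no number of the calculation. The reaction as drawn is `C=C/[CH:1]=[N+:6](/C)[CH2-:8].c1ccc([C:4]#[CH:3])nc1>>C=C[C@H:1]1[N:6](C)[CH2:8][CH:3]=[C:4]1c1ccccn1`. As drawn, from left to right, this step is a 1,3-dipolar cycloaddition of an azomethine ylide to an alkyne. Partner A is `C=C/[CH:1]=[N+:6](\[CH2-:8])C`, which bears C1, N6 and C8, and partner B is `[CH:3]#[C:4]c1ccccn1`, which bears C3 and C4.

The drawing settles the connectivity. On partner A, C1 carries the vinyl group, C8 is a methylene end, and N6 bears a methyl group. On partner B, C4 carries the pyridyl group and C3 carries hydrogen. C1-C4 and C8-C3 form, C1-N6 drops to a single bond, and C4-C3 drops to a double bond. C1, C4, C3, C8 and N6 make up the five-membered ring of the product, and the pyridyl group ends up on the new double bond.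

The forecaster reasoned that partner A would be a strongly nucleophilic dipole with high-lying filled orbitals. It reasoned that partner B would be a reasonably good acceptor, with its alkyne conjugated to an electron-poor ring. The forecaster concluded that the orbital gap should be small and that the barrier above the complex should be low. The forecaster reasoned that the vinyl group on C1 would draw charge away from that end, so that C1-C4 should be the longer of the two forming bonds. The forecaster expected the larger frontier coefficient of partner A on C8 and that of partner B on the terminal carbon C3. That pairing should make C8-C3 the shorter bond at the transition state. The forecaster expected both forming distances to be long against a finished bond, with the alkyne still nearly linear. It also expected the transition state to lie early on the path, with the alkyne only slightly bent.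

Geometry is the nearest question. The optimised structure has C8-C3 measuring 2.33 Å at the transition state. The forecast of 2.20 Å for C8-C3 proved 0.13 Å too short, which counts as a hit. On the vinyl side, the structure has C1-C4 measuring 2.84 Å. The forecast of 2.50 Å for C1-C4 proved 0.34 Å too short. For comparison, the new ring has C1-C4 measuring 1.52 Å at the product end of the path and C8-C3 measuring 1.50 Å.

The height of this saddle point is the next matter. Unless the sentence names something else, read every energy as electronic energy at ωB97M-V/def2-TZVP on geometries from B3LYP-D3(BJ)/def2-SVP in the gas phase and every barrier as measured from the complex of the two partners. The calculation finds a barrier of 4.7 kcal/mol at ωB97M-V/def2-TZVP//B3LYP-D3(BJ)/def2-SVP in the gas phase, in electronic energy, above the complex of the two partners. The blind forecast of 9.0 kcal/mol for the barrier in electronic energy above the complex of the two partners at ωB97M-V/def2-TZVP//B3LYP-D3(BJ)/def2-SVP in the gas phase proved 4.3 kcal/mol too high. The step as a whole carries a -76.7 kcal/mol reaction energy at ωB97M-V/def2-TZVP//B3LYP-D3(BJ)/def2-SVP in the gas phase, in electronic energy, between the minima at the two ends of the path.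

Reshaping the molecules costs energy on both sides of the encounter: the electronic distortion energy of partner A at B3LYP-D3(BJ)/def2-SVP in the gas phase, 3.8 kcal/mol, and that of partner B, 4.3 kcal/mol, are about the same. Set against this distortion stands an electronic interaction energy of -16.8 kcal/mol between the two distorted partners at the transition state at B3LYP-D3(BJ)/def2-SVP in the gas phase.

One matter remains, the look of the transition state. By bond order is meant the Wiberg bond order in the IAO basis, by charge the IAO charge, at B3LYP-D3(BJ)/def2-SVP. Among the forming bonds, the computed structure has C8-C3 with a bond order of 0.26 at the transition state and C1-C4 with a bond order of 0.09. Within the partners, the same structure shows C1-N6 with a bond order of 1.32, N6-C8 with a bond order of 1.32 and C4-C3 with a bond order of 2.58. C8-C3 has covered 22% of the way to its product bond order, and C1-C4 has covered 7% of the way to its product bond order. On average the two forming bonds stand at 15% of their change in bond order. The path runs in two stages through a single transition state, with no minimum between them. The blind forecast that the transition state would be early holds: this is an early transition state.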